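At the reactant end of the path two separate molecules stand, and the step as drawn runs `[CH:6]#[N+:2][NH-:5].CC(C)C[CH:4]=[C:1](C)C>>CC(C)C[C@@H:4]1[CH:6]=[N:2][NH:5][C:1]1(C)C`. One molecule is `[CH:6]#[N+:2][NH-:5]`, a chain of three heavy atoms. C6 carries one hydrogen and is triple-bonded to N2. N2 bears the formal positive charge. N5, at the other end of the chain, carries one hydrogen and the formal negative charge. The other molecule is `CC(C)C[CH:4]=[C:1](C)C`. Its double bond joins C4 and C1. C4 carries one hydrogen and an isobutyl group, and C1 carries two methyl groups.

The step drawn here, read from left to right, is a 1,3-dipolar cycloaddition of a nitrile imine to an alkene.

Read across the arrow, the drawing names what has to change. C6-C4 forms, and N5-C1 forms. C4-C1 drops to a single bond. C6-N2 is triple on the left of the arrow and double on the right. Both ends of the chain become tied to the two carbons of the double bond, so a five-membered ring closes in `CC(C)C[C@@H:4]1[CH:6]=[N:2][NH:5][C:1]1(C)C`. That ring runs C4, C6, N2, N5, C1 and back to C4. C1 carries its two methyl groups and is now bonded to N5. C4 keeps the isobutyl group and is a stereocentre as drawn. N5 keeps its hydrogen, and the formal charges on N2 and N5 are gone.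

The rest comes from the calculation. Unless something else is named, an energy here is an electronic energy at B3LYP-D3(BJ)/def2-SVP in the gas phase and a barrier is counted from the complex of the two partners. Bond orders are Wiberg bond orders in the IAO basis. Two pairs of atoms deserve watching on the climb: C6 with C4, and N5 with C1. At 24% of the stretch of the path in which the bonds change, the electronic energy at B3LYP-D3(BJ)/def2-SVP in the gas phase is 11.3 kcal/mol above the complex of the two partners, with C6-C4 at 2.28 Å (bond order 0.23), N5-C1 at 2.57 Å (0.15).

Where does the transition state lie? The transition state comes at 28% of the stretch of the path in which the bonds change.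

How high is the barrier there? The calculation finds an 11.4 kcal/mol barrier at B3LYP-D3(BJ)/def2-SVP in the gas phase, in electronic energy, above the complex of the two partners. Beside it stands a 13.7 kcal/mol barrier at ωB97M-V/def2-TZVP//B3LYP-D3(BJ)/def2-SVP in the gas phase, in electronic energy, above the complex of the two partners.

Is this transition state early or late? Early or late is judged here by the bond orders: on average the two forming bonds have come 23% of their way at the transition state (early under 40%, late over 60%), which makes it early; the place on the way, in per cent of the stretch, is a second measure. The path has a single stage.

Past the transition state, look again at C6-C4 and N5-C1. At 99% of the stretch of the path in which the bonds change, the electronic energy at B3LYP-D3(BJ)/def2-SVP in the gas phase is 43.1 kcal/mol below the complex of the two partners, with C6-C4 at 1.54 Å (bond order 0.98), N5-C1 at 1.70 Å (0.86). The path goes on beyond the point at 99% of that stretch: the energy there is still 13.8 kcal/mol above the minimum at the product end of the path. The whole step carries a -56.9 kcal/mol reaction energy at B3LYP-D3(BJ)/def2-SVP in the gas phase, in electronic energy, between the minima at the two ends of the path.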